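What can be read off the drawings before any number is asked for? In `C=[CH:8][CH:4](N)[OH:2]` the carbon C4 carries three groups besides its hydrogen: the hydroxyl group with O2 and H2, an amino group, and a vinyl group attached through C8. The partner `O=[C:6]=[NH:3]` has its central carbon C6 doubly bonded both to an oxygen and to N3. The products are `N[CH:4]=[O:2]` and `C=[CH:8][C:6](=O)[NH2:3]`. Setting the two sides against each other, C8-C6 forms and H2-N3 forms, while C4-C8 breaks and O2-H2 breaks. C4-O2 rises to a double bond, and N3-C6 drops to a single bond. The six reacting atoms O2, H2, N3, C6, C8 and C4 make up a ring.

What would one expect from this alone? The forecaster reasoned that the amino nitrogen on C4 would feed its lone pair into the developing carbonyl group, which should make the carbon-carbon cleavage cheaper. It thought that C6 would take the vinyl carbon readily and that N3 would accept the hydrogen well. The forecaster argued that two amide products should mean a release of energy, so it expected a barrier typical of such cyclic shifts. On the hydrogen, the forecaster pictured the bond to O2 as considerably stretched and expected the bond to N3 to be long and partly made. It reasoned that giving up bond order by stretching should be easier than gaining it from afar, so that O2-H2 would be further along than H2-N3.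

The energies are electronic energies at B3LYP-D3/TZVP in the gas phase, each side as the set optimised it, each molecule on its own: the energies and the saddle point come from the RGD1 data set, which assigned the saddle point to this reaction with a trained classifier and reports no path followed from it at a DFT level. Ours are the bond orders (Wiberg, IAO basis) and the IAO charges, at B3LYP-D3(BJ)/def2-SVP on the set's geometries.

How long are the four bonds at the saddle point? The optimised structure has 1.73 Å for C8-C6 and 1.60 Å for H2-N3 and 1.82 Å for C4-C8 and 1.03 Å for O2-H2 at the transition state. For the hydrogen's old bond, the forecast of 1.18 Å for O2-H2 came out 0.15 Å too long, which counts as a hit. The forecast of 1.38 Å for H2-N3 came out 0.22 Å too short.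

How far has each bond come? On the carbon side of the ring, C8-C6 stands at 62% of its change in bond order, and C4-C8 stands at 38% of its change in bond order. On the hydrogen side, O2-H2 stands at 26% of its change in bond order, and H2-N3 stands at 25% of its change in bond order. Between the two new bonds, C8-C6 is further along than H2-N3 at the transition state. As to the two bonds of H2: the blind forecast that O2-H2 would be further along than H2-N3 at the transition state stays open: the calculation does not settle it. Which side does the saddle point look like? On average the four forming and breaking bonds stand at 38% of their change in bond order at the transition state, and the transition state is early.

How high is the climb? The calculation finds a 41.0 kcal/mol barrier above the separate reactants. Against that number, the blind forecast of 24.0 kcal/mol for the barrier came out 17.0 kcal/mol too low. How do the two sides compare? Between them stands a -21.8 kcal/mol reaction energy. The way back has a reverse barrier above the separate products that comes to 62.8 kcal/mol.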